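As drawn in `CCc1cccc(-[n:8]2[n:2][n:4][c:3](C)[n:9]2)c1>>CCc1cccc([N-:8][N+:9]#[C:3]C)c1.[N:2]#[N:4]`, the five-membered ring of the reactant carries two substituents, a phenyl ring on N8 and a methyl group on C3. As drawn, from left to right, this step is a loss of dinitrogen from a 2-substituted tetrazole to a nitrile imine. The phenyl ring bears an ethyl group meta to N8. The ring of `CCc1cccc(-[n:8]2[n:2][n:4][c:3](C)[n:9]2)c1` holds four nitrogen atoms and one carbon atom, joined in the sequence N8, N2, N4, C3, N9, with N9 bonded back to N8. The substituted nitrogen N8 has N2 and N9 as its ring neighbours, and C3 has N4 and N9 as its ring neighbours. N9 stands between the two substituted atoms, whereas N2 and N4, which bear no substituent, form an adjacent pair on the other arc of the ring. Two ring bonds break, N8-N2 and C3-N4. These are the two bonds that tie that pair to the rest of the ring; their breaking opens the ring and frees the pair as `[N:2]#[N:4]`, in which N2-N4 is drawn as a triple bond. The other product, `C[C:3]#[N+:9][N-:8]c1cccc(CC)c1`, is an open chain: C3 bears the methyl group and a triple bond to N9, N9 bears a formal positive charge, and N8 bears the phenyl ring and a formal negative charge.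
Both barriers count from the minimum at the reactant end of the path, at B3LYP-D3(BJ)/def2-SVP, with geometries and harmonic frequencies of that level, as an ideal gas at 298.15 K and 1 atm; in this class one molecule passes through the saddle point. From electronic to Gibbs free energy a barrier adds three changes: zero-point energy, thermal enthalpy, and entropy times minus the temperature. -4.5 kcal/mol: that is the correction of this step, whose barrier is 39.6 kcal/mol in electronic energy and 35.1 kcal/mol in free energy. The entropy term alone comes to -1.5 kcal/mol: a single molecule keeps its translation and nearly all its rotation on the way to the saddle point. 64 of this class's steps give a median correction of -4.3 kcal/mol; their middle four fifths span -4.9 kcal/mol to -3.9 kcal/mol; the step told here lies inside that range. On a further step of the class take 4.3 kcal/mol off the electronic barrier and keep a margin of 0.6 kcal/mol: that held in at least four of five counted steps. Checked on this step itself: 35.3 kcal/mol from the rule, 35.1 kcal/mol from the calculation, a distance of 0.2 kcal/mol, inside the margin.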